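`CCC(=O)[CH2:9][N+:5]#[C-:4]`

C9 is a methylene carbon with two neighbours that matter here: the carbonyl carbon of a ketone on one side and N5 of an isocyano group on the other. The other side of the carbonyl carries an ethyl group, and none of those atoms bears a label. The isocyano group is a two-atom unit, N5 triple-bonded to the terminal carbon C4, drawn with a formal plus on N5 and a formal minus on C4. The whole step as drawn: `CCC(=O)[CH2:9][N+:5]#[C-:4]>>CCC(=O)[CH2:9][C:4]#[N:5]`.

Note to self: compare the two ends atom by atom. On the left, C9 holds a nitrogen. On the right, C9 holds a carbon. The same two atoms are there on both sides, and the unit is now attached through its other end: C4 sits on C9 and N5 is the terminal atom. So an isocyano group has become a cyano group on the same methylene carbon, and the product is a nitrile. The molecular formula is the same on both sides, so this is an isomerisation: one molecule in, one molecule out, no partner, nothing lost.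

The drawing gives the bookkeeping. One bond forms, C9-C4, and one breaks, C9-N5. The triple bond appears in both structures, and the formal charges are gone on the right, with C4 and N5 drawn neutral. In the reactant the carbon chain stops at C9; in the product it runs on through C4 and ends in N5. The ethyl group, the carbonyl and the two hydrogens on C9 are drawn identically on both sides, and neither structure has a ring.

So what does it cost to reattach this unit through its other end?

No structure was relaxed in a solvent: each number there rests on single points at the gas-phase geometries and is set against the gas phase; energies are electronic, at B3LYP-D3(BJ)/def2-SVP, the barrier counted from the minimum at the reactant end of the path; 0.5 kcal/mol or less counts as about the same. For this exchange at C9, the calculation finds a barrier of 46.0 kcal/mol in the gas phase. Acetonitrile raises the barrier by 1.0 kcal/mol in the conductor-like model and raises it by 0.4 kcal/mol in SMD: the second counts as about the same as in the gas phase. Toluene raises the barrier by 0.6 kcal/mol in the conductor-like model and raises it by 0.1 kcal/mol in SMD: the second counts as about the same as in the gas phase. Between the two solvents in the conductor-like model the barrier differs by 0.4 kcal/mol, which counts as about the same. By charge is meant the IAO charge. The labelled atoms are C9, the methylene carbon next to the carbonyl, and C4 and N5, the two atoms of the isocyano group as drawn; C9-C4 forms and C9-N5 breaks. The labelled atoms bear about as much charge, whatever its sign, at the transition state as at the reactant end of the path. In every 100 steps computed alike whose labelled atoms bear about as much charge, signs aside, at the transition state, acetonitrile in the conductor-like model lowers the barrier in 51, raises it in 16 and leaves it about the same in 33: this step belongs to the 16 with the higher barrier; in SMD acetonitrile leaves this step's barrier about the same.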